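Start with what is drawn. The reactant `CC(=O)O[CH2:8][CH2:2][Se@:1](C)=[O:7]` is a selenoxide. Se1 carries a methyl group, the oxygen O7 and the methylene carbon C2. C2 is joined to C8, and C8 bears the acetate oxygen as well as the hydrogen H8. The oxygen on selenium and the hydrogen H8 are therefore linked through a short chain: O7, Se1, C2, C8, H8. The products are the vinyl ester `C=COC(C)=O` and the small selenium fragment `C[Se]O`.

Comparing the two sides gives the bond changes. H8-O7 forms. H8-C8 breaks. C2-Se1 breaks. C8-C2 rises to a double bond, and Se1-O7 drops to a single bond. The reacting atoms form a ring of five atoms at the transition state, the same five named above.

That leaves several things open. How high is the barrier? Where along the path does the top lie? Does the hydrogen leave C8 as it arrives at O7, or is there a gap between the two events?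

Two conventions come in ahead of any numbers. For the energies, the level is B3LYP-D3(BJ)/def2-SVP in the gas phase and the energies are given in electronic energy, unless something else is named; a barrier is counted from the minimum at the reactant end of the path. For the bonding, charges are IAO charges and bond orders are Wiberg bond orders in the IAO basis.

Now walk along the path from the reactant end. The thing to watch at the opening point is the position of H8 between its carbon and the selenoxide oxygen, and the length of the bond from carbon to selenium. In the calculation, 24% into the stretch of the path in which the bonds change, the electronic energy at B3LYP-D3(BJ)/def2-SVP in the gas phase stands at 11.1 kcal/mol above the minimum at the reactant end of the path; H8-O7 is 1.73 Å long (bond order 0.11), H8-C8 is 1.12 Å long (0.82), C2-Se1 is 2.28 Å long (0.73).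

Next comes the question of the top. On the location, the transition state comes at 48% of the stretch of the path in which the bonds change. Along this path the calculation finds a barrier in electronic energy above the minimum at the reactant end of the path at B3LYP-D3(BJ)/def2-SVP in the gas phase that comes to 19.9 kcal/mol. A single-point energy on the same geometries gives a barrier in electronic energy above the minimum at the reactant end of the path at ωB97M-V/def2-TZVP//B3LYP-D3(BJ)/def2-SVP in the gas phase that comes to 30.2 kcal/mol. A synthetic chemist reading these two values side by side has two answers to the question of height, each tied to its own method.

Past the top, look again at the same three contacts: where the hydrogen now sits, what remains between it and C8, and what remains between C2 and Se1. On the product side, 73% into the stretch of the path in which the bonds change, the electronic energy at B3LYP-D3(BJ)/def2-SVP in the gas phase stands at 7.2 kcal/mol above the minimum at the reactant end of the path; H8-O7 is 0.99 Å long (bond order 0.79), H8-C8 is 1.84 Å long (0.08), C2-Se1 is 2.64 Å long (0.17).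

The remaining open question concerns the hydrogen transfer itself, the handing over of the hydrogen from carbon to oxygen. By the computed bond orders, along the path H8-C8 and H8-O7 change together.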